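Question: for the addition of `C=C/C=C/C1CC1` to `O=C1C=CC(=O)O1`, what do the exo and endo paths share, how high is each barrier, and how do the two transition states compare?

In the labelled diene `C1CC1/[CH:8]=[CH:4]/[CH:1]=[CH2:9]`, C8 at one terminus carries the cyclopropyl group and one hydrogen, while C9 at the other terminus is a plain methylene end. The inner carbons C4 and C1 each carry a single hydrogen. In the labelled anhydride `O=C1OC(=O)[CH:7]=[CH:2]1`, the double bond joins C2 and C7. Each of these two carbons is bonded to one carbonyl carbon, and the two carbonyl carbons are linked through the ring oxygen in a five-membered ring.

The whole change is `C1CC1/[CH:8]=[CH:4]/[CH:1]=[CH2:9].O=C1OC(=O)[CH:7]=[CH:2]1>>O=C1OC(=O)[C@@H:7]2[C@@H:8](C3CC3)[CH:4]=[CH:1][CH2:9][C@H:2]12`. Two bonds form, C9-C2 and C8-C7, and the reacting atoms form a ring of six atoms at the transition state. C1-C4 rises to a double bond. C9-C1, C4-C8 and C2-C7 each become a single bond. This list of bonds is the same on both paths, and the fork lies in the name: the exo path leads to `O=C1OC(=O)[C@H:2]2[CH2:9][CH:1]=[CH:4][C@H:8](C3CC3)[C@@H:7]12` and the endo path to `O=C1OC(=O)[C@H:2]2[CH2:9][CH:1]=[CH:4][C@@H:8](C3CC3)[C@@H:7]12`, two products that differ in the drawn configuration at C8.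

The forecaster reasoned that the carbonyl groups would lie tucked beneath C4 and C1 on the endo path. It thought that positive character developing on C4 and C1 would interact with the carbonyl carbons, which is probably mistaken as a source of attraction: the carbonyl carbons are themselves electron-poor, and in the usual picture they interact with the diene's π electrons. The forecaster expected that compact packing and dispersion would also favour this stacked arrangement. It assumed that the cyclopropyl group on C8 would accelerate both paths equally. It judged that the unsubstituted end at C9 would add nothing to tell the paths apart. The forecaster expected that the endo path would have the lower barrier, by a margin typical of a bare diene and a cyclic anhydride.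

The level is ωB97M-V/def2-TZVP//B3LYP-D3(BJ)/def2-SVP in the gas phase and the energies are given in electronic energy, unless something else is named; a barrier is counted from the separated molecules. On the direction of the gap, the blind forecast that the endo path would have the lower barrier holds: the barrier in electronic energy above the separated molecules at ωB97M-V/def2-TZVP//B3LYP-D3(BJ)/def2-SVP in the gas phase on the endo path, 10.4 kcal/mol, is lower than that on the exo path, 13.5 kcal/mol. The blind forecast of 2.0 kcal/mol for the gap by which the endo path would lie below the other, both barriers taken in electronic energy above the separated molecules at ωB97M-V/def2-TZVP//B3LYP-D3(BJ)/def2-SVP in the gas phase, came out 1.1 kcal/mol too small, which counts as a hit.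

Each path can now be followed to its saddle point through the two new bonds. The exo path reaches a saddle point with C9-C2 at 2.18 Å and C8-C7 at 2.36 Å at the exo transition state. The endo path reaches its own with C9-C2 at 2.14 Å and C8-C7 at 2.36 Å at the endo transition state. In the calculation, the barrier in electronic energy above the separated molecules at ωB97M-V/def2-TZVP//B3LYP-D3(BJ)/def2-SVP in the gas phase of the endo path lies 3.1 kcal/mol below that of the exo path, and the endo path is favoured over the exo path, of the paths computed.

Turning to the geometries of the two saddle points, C9-C2 at the endo transition state, 2.14 Å, is shorter than that bond at the exo transition state, 2.18 Å. Bond orders are Wiberg bond orders in the IAO basis and charges are IAO charges, at B3LYP-D3(BJ)/def2-SVP. As for the position along the path, the transition state is early in both paths. The two paths are about the same in the C8-C7 distance, the charge on C9, the charge on C8, the charge on C2 and the charge on C7, all at the transition state.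

On the product side, the reaction energy in electronic energy between the separate, relaxed molecules of the two sides at ωB97M-V/def2-TZVP//B3LYP-D3(BJ)/def2-SVP in the gas phase on the exo path, -44.4 kcal/mol, and that on the endo path, -44.6 kcal/mol, are about the same. A final comparison takes the same two saddle points: the barrier in electronic energy above the separated molecules at B3LYP-D3(BJ)/def2-SVP in the gas phase on the endo path, 3.4 kcal/mol, is lower than that on the exo path, 6.4 kcal/mol.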